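Start with the bonds that form and break, all in this drawing: `[Au+:5]<-1(<-[P:2](C)(C(C)(C)C)C(C)(C)C)<-[C:3](#[C:1]1c1cc(ccc1[NH2:4])C(Nc1sc2c(ccc(OC)c2)n1)=O)C>>[Au:5](<-[P:2](C(C)(C)C)(C)C(C)(C)C)[C:1]1=[C:3](C)[NH2+:4]c2ccc(C(Nc3nc4c(cc(OC)cc4)s3)=O)cc12`. As drawn, C3-N4 forms while Au5-C3 breaks. C1 and C3 are the alkyne carbons, with a methyl group on C3 and a benzene ring on C1, and N4 is the amino nitrogen on that ring, ortho to the alkyne. The new bond builds a ring that shares an edge with the benzene ring. What happens here is the attack of an ortho heteroatom on an aryl alkyne bound to gold. What sits on the metal? At the start Au5 carries di-tert-butylmethylphosphine. The alkyne holds Au5 side-on through C1 and C3. Further along the benzene ring, an amide leads to a benzothiazole bearing a methoxy group. What does the whole system carry? The whole holds one positive charge overall, and no counterion was included. Energies and coordinates rest on OrbMol v2, which is a neural network potential. The drawing leaves the shape along the path open, and you need it before any energy. How far has N4 come at the top of the path? At the transition state C3-N4 is 2.31 Å, after the step 1.53 Å. And the bond that goes? Before the step Au5-C3 is 2.29 Å, at the transition state 2.86 Å, after the step 3.16 Å. What does Au5 do with C1 meanwhile? Au5-C1 moves from 2.29 Å before the step to 2.11 Å at the saddle and to 2.07 Å after the step. What of the alkyne carbons themselves? At the transition state C1-C3 is 1.26 Å; it is 1.23 Å before the step and 1.33 Å after the step. How does the metal swing relative to them? The angle Au5-C1-C3 reads 114° in the transition state, against 75° before the step and 135° after the step. And the axis through the metal? At the saddle point the angle P2-Au5-C1 is 168°, after the step 169°. Now for the energies. OrbMol v2 was fitted to ωB97M-V/def2-TZVPD, and a small network taught at this level on like steps corrected its electronic energies. What scale do you read them on? Barriers are counted from the first minimum, in gas-phase electronic energy. The path climbs to a saddle point 15.4 kcal/mol above the start. The path was followed from a single initial conformer. The final form faces a return barrier of 18.3 kcal/mol. And the overall balance? Counted from the start, the final form is 2.9 kcal/mol lower. The electronic energies hold no zero-point energy.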